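`CC1(C(F)F)CC[C:5](=[O+:3][O-:6])[CH2:8]C1`

The carbonyl oxide group sits on C5 of a six-membered carbon ring, and the ring methylene C8 stands next to it: `CC1(C(F)F)CC[C:5](=[O+:3][O-:6])[CH2:8]C1>>C[C@@]1(C(F)F)CC[C:5]([O:3][OH:6])=[CH:8]C1`. The step drawn here, read from left to right, is a 1,4-shift of a hydrogen from the syn alkyl group of a carbonyl oxide to its end oxygen. In the reactant, C5 is double-bonded to O3, which bears a positive formal charge, and O3 is joined to O6, the end oxygen, which bears a negative one. C8 bears H8 and a second hydrogen, and its other ring neighbour is a methylene joined to the ring carbon that holds a methyl group and a difluoromethyl group. The other way round the ring, two methylene groups link C5 to that same carbon. The H8-C8 bond breaks and the H8-O6 bond forms. C8-C5 rises to a double bond, and C5-O3 drops to a single bond. The product is a ring alkene: C8 now bears one hydrogen, C5 bears a hydroperoxide group through O3, O6 bears the former H8, and neither oxygen carries a formal charge. Geometries from B3LYP-D3(BJ)/def2-SVP; on them electronic energies in the gas phase, barriers from the reactant at its lowest located minimum. From B3LYP-D3(BJ)/def2-SVP to ωB97M-V/def2-TZVP this step's barrier goes from 14.8 kcal/mol to 14.6 kcal/mol: by -0.2 kcal/mol. The moves of 63 steps computed alike in its class have the median 0.0 kcal/mol; eight of ten of those steps lie between -0.9 kcal/mol and +0.8 kcal/mol: this step lies inside that span. In the median the class hardly moves, by 0.0 kcal/mol: what matters is the allowance; on a next step computed alike the B3LYP-D3(BJ)/def2-SVP barrier and the class's median together estimate the barrier that ωB97M-V/def2-TZVP would give, allowance 0.9 kcal/mol: of the steps counted, eight of ten or more bear that out. Left as they are, this step's two barriers are 0.2 kcal/mol apart; the sum with the median, 14.8 kcal/mol, is 0.2 kcal/mol off, within the allowance. This step does not belong to the 63 steps counted.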